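What lay open to the forecaster was the drawn reaction and the list of bonds that change, and what lay hidden was every number of the calculation. As drawn, the reaction is `C[S@@:9](=[O:3])[CH2:6][CH2:7]C=O>>C[S:9][OH:3].O=C[CH:7]=[CH2:6]`. The step drawn here, read from left to right, is a sulfoxide syn elimination. On the left, S9 carries a methyl group, the oxygen O3 and the methylene carbon C6; C6 is joined to C7, and C7 bears H7 and the aldehyde group. Three bonds change as drawn: H7-O3 forms, while H7-C7 and C6-S9 break. C7-C6 rises to a double bond in `[CH2:6]=[CH:7]C=O`, S9-O3 drops to a single bond, and H7 ends on O3, which stays on S9 in `CSO`. The path in question passes through the s-cis transition state, with the oxygen of the non-reacting carbonyl group on the same side of its bond to C7 as the forming double bond C7-C6.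

From these structures the forecaster reasoned that O3 would reach over to H7 as C6-S9 stretched, all in one motion. The forecaster reasoned that the aldehyde carbonyl on C7 would make H7 acidic. It reasoned that this carbonyl would help the removal of H7 by spreading the developing negative charge onto its oxygen. That help was expected to keep the barrier beneath that of a plain alkyl sulfoxide. The forecaster thought the methyl group on sulfur should keep C6-S9 from loosening too soon. Even so, C6-S9 was expected to lengthen clearly beyond its resting value at the transition state. H7-C7 should be stretched there and should remain unbroken. The forecaster pictured a transition state balanced between reactant and product.

The calculation begins with the optimised saddle point itself, which has a single imaginary frequency of 1022i cm-1. The path has a single stage. The carbon end of the hydrogen transfer starts from an H7-C7 distance of 1.11 Å at the reactant end of the path and arrives at an H7-C7 distance of 1.46 Å at the transition state. The forecast of 1.35 Å for H7-C7 came out 0.11 Å too short. The oxygen end of the transfer shows an H7-O3 distance of 1.19 Å, set against an H7-O3 distance of 0.98 Å at the product end of the path. The sulfur end of the molecule starts from a C6-S9 distance of 1.88 Å at the reactant end of the path and arrives at a C6-S9 distance of 2.08 Å at the transition state. The forecast of 2.30 Å for C6-S9 came out 0.22 Å too long.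

Lengths give way now to electronic measures: the bond orders are of Wiberg's kind, in the IAO basis and the charges are IAO charges, at B3LYP-D3(BJ)/def2-SVP. The saddle point has H7-O3 with a bond order of 0.49 at the transition state, H7-C7 with a bond order of 0.37 and C6-S9 with a bond order of 0.67. The carbon pair of the new alkene stands at C7-C6 with a bond order of 1.20. H7-O3 has covered 57% of the way to its product bond order, and H7-C7 has covered 60% of the way to its product bond order. C6-S9 has covered 22% of the way to its product bond order. On average the three forming and breaking bonds stand at 46% of their change in bond order, with a synchronicity of 0.74 at the transition state. As to the look of the transition state, the blind forecast that the transition state would be central holds: this is a central transition state. Along the path H7-C7 and H7-O3 change together, and along the path C6-S9 lags behind H7-C7. The motion across the saddle point has its own division: of the stretching of the three forming and breaking bonds in the imaginary mode, H7-C7 makes up 53%. In the same mode, of the stretching of the three forming and breaking bonds in the imaginary mode, H7-O3 makes up 46%. Of the stretching of the three forming and breaking bonds in the imaginary mode, C6-S9 makes up 0%.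

Atom by atom, the charges complete the account of the saddle point. Sulfur goes from a charge of 1.02 e on S9 at the reactant end of the path to a charge of 0.81 e on S9 at the transition state. The oxygen goes from a charge of -0.87 e on O3 at the reactant end of the path to a charge of -0.69 e on O3 at the transition state. The migrating atom goes from a charge of 0.18 e on H7 at the reactant end of the path to a charge of 0.26 e on H7 at the transition state.

The energies remain. Energies are given in electronic energy at ωB97M-V/def2-TZVP//B3LYP-D3(BJ)/def2-SVP in the gas phase, unless something else is named, and a barrier is counted from the minimum at the reactant end of the path. Across the whole step the calculation gives a 14.5 kcal/mol reaction energy in electronic energy between the minima at the two ends of the path at ωB97M-V/def2-TZVP//B3LYP-D3(BJ)/def2-SVP in the gas phase. The climb to the transition state comes out as a barrier of 22.2 kcal/mol in electronic energy above the minimum at the reactant end of the path at ωB97M-V/def2-TZVP//B3LYP-D3(BJ)/def2-SVP in the gas phase. The blind forecast of 25.0 kcal/mol for the barrier in electronic energy above the minimum at the reactant end of the path at ωB97M-V/def2-TZVP//B3LYP-D3(BJ)/def2-SVP in the gas phase came out 2.8 kcal/mol too high.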